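The alkyne `CC(C)(c1cc(F)cc(F)c1)[C:1]#[CH:4]` ends in C4, which bears one hydrogen; its other alkyne carbon, C1, bears a carbon with two methyl groups and a phenyl ring, and that ring carries two fluorine atoms, each meta to the point of attachment. The partner `C[S:2][OH:9]` has S2 bonded to a methyl group and to O9, and O9 bonded to H9. The product is `CC(C)(c1cc(F)cc(F)c1)/[CH:1]=[CH:4]/[S@@:2](C)=[O:9]`. The step drawn here, read from left to right, is a syn addition of a sulfenic acid to an alkyne over five centres, giving the vinyl sulfoxide. Two bonds are new on the product side, C1-H9 and C4-S2, and one bond is gone, O9-H9. H9 passes from O9 to C1, and S2 attaches to the terminal carbon C4. C1-C4 is a triple bond in the alkyne and a double bond in the product. On the product side, C1 bears the former H9 and the carbon with the two methyl groups, and C4 bears S2 and its own hydrogen. The double bond is drawn with S2 and that methyl-bearing carbon on opposite sides, which places S2 and H9 on the same side. S2 has two bonded neighbours in the acid and three in the product: the methyl carbon, O9 and C4. It is drawn as a stereocentre with one defined configuration. O9, bonded to S2 alone in the product, is drawn as the oxygen of a double bond; in the acid, the sulfur-oxygen bond is single. Each reaction energy is taken between the separate, relaxed molecules of the two sides; one set of geometries, optimised at B3LYP-D3(BJ)/def2-SVP, serves both levels; the energies are electronic, in the gas phase. From B3LYP-D3(BJ)/def2-SVP to ωB97M-V/def2-TZVP this step's reaction energy goes from -26.4 kcal/mol to -31.1 kcal/mol; that is a shift of -4.7 kcal/mol. Among the 289 steps counted for this class, shifts run from -5.1 kcal/mol to -2.8 kcal/mol in eight cases of ten, with a median of -4.4 kcal/mol; among those counted, this step lies inside that span. For a further step of this class, the reaction energy at ωB97M-V/def2-TZVP is estimated as the one at B3LYP-D3(BJ)/def2-SVP less 4.4 kcal/mol; 1.6 kcal/mol is the margin, as far as that span reaches from the median; what the margin covers is the shift's spread among the counted steps, not the error of either level. For this step the rule yields -26.4 kcal/mol less 4.4 kcal/mol, that is -30.8 kcal/mol; the calculation at ωB97M-V/def2-TZVP has -31.1 kcal/mol, 0.3 kcal/mol away, inside the margin.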